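Start with the groups flanking the bond between the rings in `n1c(C(=O)NC)[cH:5][c:1](-[c:2]2[c:9](cc(c[cH:6]2)Cl)[Cl:3])[c:7]([C:4]#N)c1C`, case A. Next to the axis of case A, C6 bears a hydrogen, C9 bears a chlorine, C5 bears a hydrogen and C7 bears a cyano group. The ring holding C2 is a chlorophenyl with a further chlorine across the ring from C2, and the ring holding C1 is a pyridine. Now take `O=C(N1CC=CC1)c1[cH:13][c:11]([c:18]([CH3:14])cc1)-[c:15]1[cH:16]ccc[c:17]1Cl`, case B, where a chlorophenyl ring with no further chlorine sits on a benzene ring. Around C11-C15 of case B, C17 bears a chlorine, C16 bears a hydrogen, C18 bears a methyl group and C13 bears a hydrogen.

What is alike at the bond: each one joins a chlorophenyl ring to a second aromatic ring, with a chlorine and a hydrogen on the first, and a hydrogen and a carbon-bound group on the second. What differs there: the partner ring is a pyridine in case A and a benzene in case B, and the carbon-bound group is a cyano group, joined through C7-C4, in the former and a methyl group in the latter. In each the step is a biaryl-type turn through the plane. Each turn takes both flanks of one ring past both flanks of the other, and the pairing of the flanks is what I look at first. OrbMol v2 (a neural network potential) yielded the coordinates and energies.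

Here is case A on its way through. Going through the plane brings C9 of case A past C5 and C6 past C7. In the first minimum the twist about C2-C1 of case A is about 60°, at the transition state 0°, in the second minimum about 60°. The dihedral angle C9-C2-C1-C7 of case A measures 180° at the saddle point. At the transition state, where C9 of case A meets C5, Cl3···H5 is down to 2.23 Å. On the edge where C6 of case A faces C7, the closest contact at the transition state is H6···C4 at 2.04 Å. C2-C1 of case A is 1.48 Å in the first minimum, 1.51 Å at the transition state and 1.48 Å in the second minimum. The angle C2-C1-C5 of case A reads 122° at the saddle point, against 121° in the first minimum and 121° in the second minimum.

Case B goes the same way. At the saddle point C18 of case B faces C16 and C13 faces C17. The twist about C11-C15 of case B reads 0° at the transition state, against about 75° in the first minimum and about 80° in the second minimum. On the edge where C18 of case B faces C16, the closest contact at the saddle point is H14···H16 at 1.89 Å.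

Now for the energies. The potential was fitted to ωB97M-V in def2-TZVPD. The same treatment covers both molecules, from the start of the turn to its end. Energies are gas-phase electronic energy, counted from the first minimum. The turn passes over a saddle point 13.0 kcal/mol above the start for case A and an 18.4 kcal/mol barrier for case B. Each barrier comes from one starting conformer only. End minus start of case A is 0.0 kcal/mol, too little to call one the lower. The end of case B lies at 0.5 kcal/mol against the start, which counts as level. One transition state was located per molecule, and others may exist. Set the pair side by side. Case A passes over a barrier 5.4 kcal/mol lower than that of case B. Keep the whole drawings in view as you read that figure: case A carries a methyl amide and a ring methyl on its pyridine, and case B carries a dihydropyrrole amide on its benzene. These molecules differ in more than the groups beside the axis.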